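The ring I look at first is the one that five reacting atoms form at the saddle point of this reaction: `COC[N:3]=[N+:1]=[N-:6].CCC[C:9](C)=[CH2:7]>>CCC[C@@:9]1(C)[N:3](COC)[N:1]=[N:6][CH2:7]1`. As drawn, from left to right, this step is a 1,3-dipolar cycloaddition of an azide to an alkene. Three of the atoms, N3, N1 and N6, are the nitrogen chain of the azide on the left, and N3 carries the methoxymethyl group. The other two, C7 and C9, are the ends of the carbon-carbon double bond of the alkene: C7 is a methylene end, and C9 carries a methyl group and a propyl group. Reading the drawing, N3-C9 forms and N6-C7 forms, so a new ring closes. N3-N1 drops to a single bond, and C9-C7 drops to a single bond.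

The saddle point and the minima on both sides were optimised at B3LYP-D3(BJ)/def2-SVP, and every other level below is a single point on those geometries. What does it cost to reach the saddle point? How much energy comes back by the end of the step? And how far apart do those figures lie from one level to another?

Unless something else is named, an energy here is an electronic energy at B3LYP-D3(BJ)/def2-SVP in the gas phase and a barrier is counted from the separated molecules. The climb to the saddle point comes out as a 13.6 kcal/mol barrier at B3LYP-D3(BJ)/def2-SVP in the gas phase, in electronic energy, above the separated molecules. For the whole step, from the two starting molecules to the ring, the calculation gives a -30.3 kcal/mol reaction energy at B3LYP-D3(BJ)/def2-SVP in the gas phase, in electronic energy, between the separate, relaxed molecules of the two sides.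

Now I keep the functional and swap only the basis set, and the climb is an 18.2 kcal/mol barrier at B3LYP-D3(BJ)/def2-TZVP//B3LYP-D3(BJ)/def2-SVP in the gas phase, in electronic energy, above the separated molecules. Set against B3LYP-D3(BJ)/def2-SVP, B3LYP-D3(BJ)/def2-TZVP//B3LYP-D3(BJ)/def2-SVP raises the barrier, counted from the separated molecules, by 4.6 kcal/mol; both barriers are in electronic energy in the gas phase. The whole step stands at a -22.2 kcal/mol reaction energy at B3LYP-D3(BJ)/def2-TZVP//B3LYP-D3(BJ)/def2-SVP in the gas phase, in electronic energy, between the separate, relaxed molecules of the two sides.

The last level swaps the functional and the basis set at once, and here the climb comes to a 19.5 kcal/mol barrier at ωB97X-D/6-311+G(d,p)//B3LYP-D3(BJ)/def2-SVP in the gas phase, in electronic energy, above the separated molecules. Set against B3LYP-D3(BJ)/def2-SVP, ωB97X-D/6-311+G(d,p)//B3LYP-D3(BJ)/def2-SVP raises the barrier, counted from the separated molecules, by 5.9 kcal/mol; both barriers are in electronic energy in the gas phase. For the whole step, from the two starting molecules to the ring, the entry is a -33.8 kcal/mol reaction energy at ωB97X-D/6-311+G(d,p)//B3LYP-D3(BJ)/def2-SVP in the gas phase, in electronic energy, between the separate, relaxed molecules of the two sides.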